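The bonds to make and break are labelled in the reaction as drawn, `C[CH:2](C)[C:9](C)(C)[N+:8](C)(C)[O-:4]>>C[C:2](C)=[C:9](C)C.C[N:8](C)[OH:4]`: H2-O4 forms, while H2-C2 and C9-N8 break. As drawn, from left to right, this step is a Cope elimination. The reactant `C[CH:2](C)[C:9](C)(C)[N+:8](C)(C)[O-:4]` is one neutral molecule, an amine oxide, with a formal positive charge on N8 and a formal negative charge on O4. N8 bears two methyl groups besides O4 and C9, and O4 has N8 as its one bonded neighbour. C9 is the carbon that holds N8; it also bears two methyl groups and is bonded to C2. C2 bears two methyl groups of its own and H2, the one hydrogen on that carbon. Counted along the bonds as drawn, O4 and H2 stand at the two ends of a chain through N8, C9 and C2. In the products C2-C9 rises to a double bond: the alkene `C[C:2](C)=[C:9](C)C` has four methyl groups on that double bond, two on C2 and two on C9. The second product, `C[N:8](C)[OH:4]`, is a hydroxylamine whose O4 now bears the former H2 and whose N8 and O4 are both neutral. B3LYP-D3(BJ)/def2-SVP for energies, geometries and harmonic frequencies alike, an ideal gas at 298.15 K and 1 atm; in this class one molecule passes through the saddle point, and barriers count from the reactant at its lowest located minimum. The Gibbs free energy of activation is the electronic barrier plus the changes in zero-point energy and thermal enthalpy, plus the entropy term, which is minus the temperature times the change in entropy. In free energy the barrier of this step reads 8.9 kcal/mol, in electronic energy 13.9 kcal/mol: they differ by the correction, -5.0 kcal/mol. Taken alone the entropy term amounts to -1.1 kcal/mol; with one molecule, translation is kept and rotation nearly so, and what changes is vibration. 86 steps counted for the class: a median correction of -4.5 kcal/mol, four in five between -5.5 kcal/mol and -3.5 kcal/mol; this step's correction lies inside that range. Taking 4.5 kcal/mol off the electronic barrier of each of these steps gave the one in free energy to within 1.0 kcal/mol in at least four cases in five: the margin to keep. What the median correction gives here, 9.4 kcal/mol, misses the computed 8.9 kcal/mol by 0.5 kcal/mol: inside the margin. This step's electronic barrier is better taken from ωB97M-V/def2-TZVP, which on the same geometries gives 24.5 kcal/mol.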